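What does this step do to its atoms, and what margin do I keep on a further step like it?

Start with the groups in the drawing: `CC(C)(Br)[C:9]#[CH:6].C[BH:3]C>>CC(C)(Br)[C:9](=[CH2:6])[B:3](C)C`. The step drawn here, read from left to right, is a hydroboration of an alkyne by a free monomeric borane, boron and hydrogen adding to one side over four centres.

One molecule on the left is a terminal alkyne: C6 carries one hydrogen, and C9, its partner in the triple bond, carries a carbon bearing a bromine and two methyl groups. The other is a borane, in which B3 carries two methyl groups and the single hydrogen H3. On the right stands one molecule, an alkene. Its C6 is a methylene end, and its C9 carries the bromine-bearing carbon and B3 with its two methyl groups. Two bonds are new there, C9-B3 and C6-H3. B3-H3 is gone: H3 passes from B3 to C6. C9-C6 is drawn triple on the left and double on the right.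

The comparison is of electronic energies in the gas phase; reaction energies are differences between the separate, relaxed molecules of the two sides; only the level of the energy changes: the geometries are those of B3LYP-D3(BJ)/def2-SVP. For this step the calculation gives a reaction energy of -48.2 kcal/mol at M06-2X/def2-TZVP and of -49.7 kcal/mol at ωB97M-V/def2-TZVP; the shift is -1.5 kcal/mol. For this class (104 counted steps), shifts run from -2.3 kcal/mol to -1.4 kcal/mol in eight cases of ten, with a median of -1.9 kcal/mol; among those counted, this step lies inside that span. With a further step of this class in hand, its reaction energy at M06-2X/def2-TZVP less 1.9 kcal/mol stands for the one at ωB97M-V/def2-TZVP, allowing 0.5 kcal/mol, as far as that span reaches from the median; the margin is on the shift between the two levels alone, not on how accurate either level is. Worked on this step, -48.2 kcal/mol less 1.9 kcal/mol makes -50.1 kcal/mol, against -49.7 kcal/mol at ωB97M-V/def2-TZVP; 0.4 kcal/mol apart, inside the margin.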